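On seeing `C[C@@:9](N)(C[N:8]=[C:6](N)N)[OH:4]>>C[C@@:9]1(N)C[N:8]1[C:6](N)(N)[OH:4]`, the forecaster thought of an intramolecular substitution. In the reactant, C9 carries a methyl group, an amino group, the hydroxyl oxygen O4 and a methylene carbon joined to N8. N8 is doubly bonded to C6, which bears two amino groups. In the product, C9, the methylene carbon and N8 make up a three-membered ring, and O4 sits on C6 as a hydroxyl group. Two bonds form, C9-N8 and C6-O4; C9-O4 breaks; C6-N8 drops to a single bond.

The forecaster reasoned that N8 would attack C9 and displace O4, while O4 would add to C6. The four atoms N8, C9, O4 and C6 should then share one ring at the transition state. The forecaster assumed that nothing external would assist and that the hydroxyl proton would stay on O4. It judged hydroxyl a poor leaving group on its own. C6 should also give up the stabilization of the conjugated guanidine system as it becomes tetrahedral. The amino and methyl groups on C9 might help a little, but the forecaster concluded that they would not offset these costs. The forecaster inferred its barrier from these costs. It argued that the product should lie above the reactant, with its small ring and its lost conjugation. The forecaster pictured a late transition state resembling that product, with C9-N8 already short and C9-O4 substantially broken.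

The calculation takes up these questions in turn. As to conventions, the level is ωB97M-V/def2-TZVP//B3LYP-D3(BJ)/def2-SVP in the gas phase and the energies are given in electronic energy, unless something else is named; a barrier is counted from the minimum at the reactant end of the path. The climb comes out as a barrier of 62.3 kcal/mol in electronic energy above the minimum at the reactant end of the path at ωB97M-V/def2-TZVP//B3LYP-D3(BJ)/def2-SVP in the gas phase. The blind forecast of 48.0 kcal/mol for the barrier in electronic energy above the minimum at the reactant end of the path at ωB97M-V/def2-TZVP//B3LYP-D3(BJ)/def2-SVP in the gas phase came out 14.3 kcal/mol too low. Across the whole step there stands a 30.6 kcal/mol reaction energy in electronic energy between the minima at the two ends of the path at ωB97M-V/def2-TZVP//B3LYP-D3(BJ)/def2-SVP in the gas phase.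

Turning to geometry, the optimised structure has C9-N8 measuring 2.41 Å at the transition state. The forecast of 1.85 Å for C9-N8 came out 0.56 Å too short. For reference, the new ring bond appears as C9-N8 measuring 1.47 Å at the product end of the path. On the side of the breaking bond, the path opens with C9-O4 measuring 1.45 Å at the reactant end of the path and reaches C9-O4 measuring 2.43 Å at the transition state. The forecast of 2.05 Å for C9-O4 came out 0.38 Å too short. The new partner of the oxygen, C6, shows C6-O4 measuring 1.50 Å, to be read beside C6-O4 measuring 1.41 Å at the product end of the path.

For the bonding itself, bond orders are Wiberg bond orders in the IAO basis and charges are IAO charges, at B3LYP-D3(BJ)/def2-SVP. The three forming and breaking bonds appear as C9-N8 with a bond order of 0.13 at the transition state, C6-O4 with a bond order of 0.80 and C9-O4 with a bond order of 0.09. The link between N8 and C6 stands as C6-N8 with a bond order of 1.13. On N8 the comparison is a charge of -0.44 e on N8 at the reactant end of the path against a charge of -0.63 e on N8 at the transition state. C6 has a charge of 0.35 e on C6 at the reactant end of the path against a charge of 0.47 e on C6 at the transition state.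

Expressed as progress, C9-N8 stands at 14% of its change in bond order. C6-O4 stands at 86% of its change in bond order, and C9-O4 stands at 90% of its change in bond order. As to sequence, along the path C6-O4 and C9-O4 change together, and along the path C9-N8 lags behind C9-O4. Seen whole, the path runs in two stages through a single transition state, with no minimum between them. On average the three forming and breaking bonds stand at 63% of their change in bond order at the transition state. Regarding position along the path, the blind forecast that the transition state would be late holds: this is a late transition state.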